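The bonds to be made and broken can be read straight off the drawing: `[CH:3]#[N+:1][NH-:5].CC/[CH:4]=[CH:9]\C>>CC[C@H:4]1[NH:5][N:1]=[CH:3][C@H:9]1C`. The step drawn here, read from left to right, is a 1,3-dipolar cycloaddition of a nitrile imine to an alkene. Two bonds have to be made, C3-C9 and N5-C4, and none has to break outright. Two multiple bonds each give up one bond. C3-N1 is a triple bond in the drawing and a double bond in the product, and C9-C4 drops to a single bond.

The nitrile imine `[CH:3]#[N+:1][NH-:5]` is a chain of three heavy atoms. C3, the carbon end, carries one hydrogen. N1, in the middle, carries the formal positive charge and no hydrogen. N5, at the other end, carries the formal negative charge and one hydrogen. Hydrogen is the only substituent on this molecule.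

The alkene `CC/[CH:4]=[CH:9]\C` is a chain of five carbons with its double bond between C4 and C9. C9 carries a methyl group and one hydrogen, and C4 carries an ethyl group and one hydrogen. The drawing places the methyl group and the ethyl group on the same side of the double bond.

The new bonds pair the ends this way round: C3 joins C9, the carbon with the methyl group, and N5 joins C4, the carbon with the ethyl group. What is new in the product `CC[C@H:4]1[NH:5][N:1]=[CH:3][C@H:9]1C` is a neutral five-membered ring of C3, N1, N5, C4 and C9, in which C4 and C9 are stereocentres, each drawn with a defined configuration.

Counted from the separated molecules: electronic energies, gas phase, geometries from B3LYP-D3(BJ)/def2-SVP throughout. 10.8 kcal/mol at M06-2X/def2-TZVP, 9.6 kcal/mol at ωB97M-V/def2-TZVP: this step's barrier moves by -1.2 kcal/mol between the two. Over 173 steps of the class, computed alike, that change has a median of -1.2 kcal/mol; its middle eight tenths run from -1.7 kcal/mol to -0.7 kcal/mol: this step lies inside that span. Add the class's median to a barrier at M06-2X/def2-TZVP: in eight of ten or more of these steps the sum lay within 0.5 kcal/mol of the barrier at ωB97M-V/def2-TZVP; on a next step of the class allow for as much. For this step too the sum came within the allowance: 9.6 kcal/mol, 0.0 kcal/mol from its barrier at ωB97M-V/def2-TZVP; taken as it is, the barrier at M06-2X/def2-TZVP misses that at ωB97M-V/def2-TZVP by 1.2 kcal/mol; this step is itself among the 173 steps counted.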